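On seeing the structures, the forecaster thought of a neighbouring group pushing out a leaving group. The open compound is `C/[N:8]=[C:3](\N)[C:4](C)(N)[NH:6]C`, the ring compound `C[NH:6][C:3]1(N)[N:8](C)[C:4]1(C)N`. As drawn, N8 is doubly bonded to C3, and C3 is joined to C4. C4 carries a methyl group, an amino group and the methylamino nitrogen N6. In the product N6 sits on C3, and N8, C3 and C4 make up a three-membered ring. The whole change reads `C/[N:8]=[C:3](\N)[C:4](C)(N)[NH:6]C>>C[N:8]1[C:3](N)([NH:6]C)[C:4]1(C)N`.

What has to happen to the bonds? C4-N6 breaks. N6-C3 forms. C4-N8 forms and closes the ring. The double bond drawn between C3 and N8 is drawn single in the product.

How did the forecaster get from there to a barrier? The forecaster pictured N8 acting as an internal nucleophile on C4, and it reasoned that the departing nitrogen would then be caught by C3. The forecaster argued that building a small ring would be costly, that the conjugation of the open compound would be given up, and that a neutral amine would have to leave a saturated carbon unaided. It reasoned that no surroundings would steady a separation of charge. The forecaster thought the amino groups would ease positive character at the carbons, but it expected them to leave the remaining costs in place. It therefore expected a high barrier.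

What look did it give the saddle point? The forecaster judged the ring compound to be the less stable of the two, so it expected a late transition state. It expected C4-N6 to be stretched toward breaking and C4-N8 to be drawn in already toward a bond.

Now to the optimised saddle point, where the reacting atoms N8, C3, C4 and N6 form a ring of four atoms. The departing bond starts from a C4-N6 distance of 1.46 Å at the reactant end of the path, and the calculation finds a C4-N6 distance of 2.10 Å at the transition state. For this bond, the forecast of 2.15 Å for C4-N6 came out 0.05 Å too long, which counts as a hit.

How close has N8 come to C4? The saddle point has a C4-N8 distance of 2.37 Å, against a C4-N8 distance of 1.47 Å at the product end of the path. The blind forecast of 1.95 Å for C4-N8 at the transition state came out 0.42 Å too short.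

Where does the migrating nitrogen stand with respect to C3? The computed geometry shows an N6-C3 distance of 1.59 Å, and the path ends at an N6-C3 distance of 1.43 Å at the product end of the path.

How far have the bonds changed? A convention is needed here: by bond order is meant the Wiberg bond order in the IAO basis, by charge the IAO charge, at B3LYP-D3(BJ)/def2-SVP. In that measure C4-N6 has covered 73% of the way to its product bond order at the transition state, and N6-C3 has covered 71% of the way to its product bond order. For the ring closure, C4-N8 has covered 1% of the way to its product bond order. The bond between C3 and N8 keeps a bond order of 1.32 for C3-N8.

What does N8 carry meanwhile? The calculation starts with N8 with a charge of -0.40 e at the reactant end of the path and arrives at N8 with a charge of -0.62 e at the transition state.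

Which motion carries the molecule over the top? The saddle point has a single imaginary frequency of 177i cm-1. Within that mode C4-N6 makes up 75% of the stretching of the three forming and breaking bonds in the imaginary mode, while C4-N8 makes up 1% of the stretching of the three forming and breaking bonds in the imaginary mode.

Where on the path does the saddle point lie? On average the three forming and breaking bonds stand at 48% of their change in bond order at the transition state. On its position, the blind forecast that the transition state would be late does not hold: this is a central transition state.

How high is the climb? The convention for energies comes before the number: unless something else is named, an energy here is an electronic energy at ωB97M-V/def2-TZVP on geometries from B3LYP-D3(BJ)/def2-SVP in the gas phase, and a barrier is counted from the minimum at the reactant end of the path. Between the two ends the calculation gives a reaction energy in electronic energy between the minima at the two ends of the path at ωB97M-V/def2-TZVP//B3LYP-D3(BJ)/def2-SVP in the gas phase that comes to 25.4 kcal/mol. The step itself has a barrier of 63.3 kcal/mol in electronic energy above the minimum at the reactant end of the path at ωB97M-V/def2-TZVP//B3LYP-D3(BJ)/def2-SVP in the gas phase. As to that height, the blind forecast of 43.0 kcal/mol for the barrier in electronic energy above the minimum at the reactant end of the path at ωB97M-V/def2-TZVP//B3LYP-D3(BJ)/def2-SVP in the gas phase came out 20.3 kcal/mol too low.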